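`FC(F)(F)[C:4]#[N+:3][CH-:8][C:9]1=[C:7]([CH3:1])CCCC1`

We start at the left of the board with C4. It carries a trifluoromethyl group and is triple-bonded to N3, which bears the formal positive charge. N3 is joined to C8, a carbon with one hydrogen and the formal negative charge. C8 is attached to C9, and C9 is double-bonded to C7. Both of these are members of a carbocycle. That ring has six members. C7 also carries a methyl group, whose carbon is C1, and H1 is one of its hydrogens. The chain from C1 to C4 runs through C7, C9, C8 and N3, six atoms in all.

We write the reaction as drawn: `FC(F)(F)[C:4]#[N+:3][CH-:8][C:9]1=[C:7]([CH3:1])CCCC1>>FC(F)(F)/[CH:4]=[N:3]/[CH:8]=[C:9]1/CCCC[C:7]1=[CH2:1]`. Reading the right side, C4 carries the former H1 next to the trifluoromethyl group and is double-bonded to N3, C8 is double-bonded to C9, and C1 has become a methylene end, double-bonded to C7. H1-C4 forms and H1-C1 breaks. In the same step C1-C7 rises to a double bond, C9-C8 rises to a double bond, and C7-C9 drops to a single bond. The step drawn here, read from left to right, is a [1,6] shift of hydrogen from a methyl group, cis to the dipole on the far carbon of the vinyl group, to the nitrile carbon of a C-vinyl nitrile ylide, giving a 2-azatriene.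

To follow H1 along the path, we fix our conventions. Unless the sentence names something else, read every energy as electronic energy at B3LYP-D3(BJ)/def2-SVP in the gas phase and every barrier as measured from the minimum at the reactant end of the path. By bond order is meant the Wiberg bond order in the IAO basis. The path runs in one stage.

We put our eye on H1 and on the two carbons it travels between, C1 and C4. 3% of the way along the stretch of the path in which the bonds change, the electronic energy at B3LYP-D3(BJ)/def2-SVP in the gas phase lies 6.3 kcal/mol above the minimum at the reactant end of the path; H1-C4 measures 2.04 Å (bond order 0.06), H1-C1 measures 1.11 Å (0.89).

Where does the transition state lie? The transition state lies at 57% of the stretch of the path in which the bonds change.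

How far have the two bonds to H1 changed there? At the transition state the two forming and breaking bonds stand, on average, at 44% of their change in bond order; under 40% counts as early and over 60% as late, so it is central; the per cent of the stretch measures something else, the place on the way.

How high does that transition state stand? The climb comes to a 12.5 kcal/mol barrier in electronic energy above the minimum at the reactant end of the path at B3LYP-D3(BJ)/def2-SVP in the gas phase, and alongside it we write a 17.0 kcal/mol barrier in electronic energy above the minimum at the reactant end of the path at ωB97M-V/def2-TZVP//B3LYP-D3(BJ)/def2-SVP in the gas phase.

Now we return to H1-C4 and H1-C1 on the product side of the transition state. 75% of the way along the stretch of the path in which the bonds change, the electronic energy at B3LYP-D3(BJ)/def2-SVP in the gas phase lies 5.7 kcal/mol above the minimum at the reactant end of the path; H1-C4 measures 1.15 Å (bond order 0.75), H1-C1 measures 1.64 Å (0.16). From the point at 75% of that stretch the energy has 18.5 kcal/mol yet to fall to the minimum at the product end of the path. For the whole step we write a reaction energy of -12.8 kcal/mol in electronic energy between the minima at the two ends of the path at B3LYP-D3(BJ)/def2-SVP in the gas phase.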